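`[CH:8]#[N+:2][CH2-:6].N#CC[CH:7]=[CH2:5]>>N#CC[C@H:7]1[CH:8]=[N:2][CH2:6][CH2:5]1`

`C[C:8]#[N+:2][CH2-:6].N#CC[CH:7]=[CH2:5]>>C[C:8]1=[N:2][CH2:6][CH2:5][C@@H:7]1CC#N`

Read from left to right, both reactions drawn here are of one class: each is a 1,3-dipolar cycloaddition of a nitrile ylide to an alkene.

The hydrogen member and the methyl member share one alkene partner and the same two new bonds. The alkene has a terminal methylene carbon, C5, double-bonded to C7, and C7 carries a cyanomethyl group. The nitrile ylide is a three-atom chain: C8 is triple-bonded to the cationic N2, and N2 is singly bonded to the anionic methylene carbon C6. In each reaction C8-C7 forms, C6-C5 forms and C7-C5 drops to a single bond; no bond breaks as drawn. The one group changed stands on C8, an atom of the new C8-C7 bond: the hydrogen member has a hydrogen there, the methyl member a methyl group. Each product is a five-membered cyclic imine with the ring atoms C8, N2, C6, C5 and C7, a double bond between C8 and N2, and the cyanomethyl group on C7. The product of the methyl member keeps its methyl group on C8.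

Which barrier is the lower is said only for gaps over 1.0 kcal/mol; every barrier below is an electronic energy in the gas phase; no structure is optimised anew for either level: the geometries are those of B3LYP-D3(BJ)/def2-SVP; both members' barriers are counted from the separated molecules. The barriers at M06-2X/def2-TZVP are 4.9 kcal/mol for the hydrogen member and 3.1 kcal/mol for the methyl member, a gap of 1.8 kcal/mol with the methyl member as the lower. At ωB97M-V/def2-TZVP, the hydrogen member has a barrier of 5.0 kcal/mol and the methyl member one of 3.2 kcal/mol; between the two lies a gap of 1.8 kcal/mol, the methyl member being the lower. The barriers move by +0.1 kcal/mol for the hydrogen member and by +0.1 kcal/mol for the methyl member between M06-2X/def2-TZVP and ωB97M-V/def2-TZVP: taken as the methyl member's barrier less the hydrogen member's, the gap is -1.8 kcal/mol before the change and after, the same to the tenth. With 177 pairs of 187 reactions of this class counted, a barrier's move has a median size of 0.2 kcal/mol, a gap's move one of 0.2 kcal/mol, and eight of ten gaps move by no more than 0.4 kcal/mol; where the gap is called at M06-2X/def2-TZVP, in 133 pairs, the order holds at ωB97M-V/def2-TZVP in 129, turns in none and is too close to call in 4; the class's count takes in this pair too. For a further pair of this class, the gap at ωB97M-V/def2-TZVP is estimated as the gap at M06-2X/def2-TZVP, plus or minus 0.4 kcal/mol in eight cases of ten; a barrier by itself moves by 0.2 kcal/mol in the median, no further than a gap (0.2 kcal/mol); how true either level is lies outside these numbers. Worked on this pair: a move of 0.0 kcal/mol, within the allowance of 0.4 kcal/mol; the pair's order holds: the methyl member has the lower barrier at M06-2X/def2-TZVP and at ωB97M-V/def2-TZVP.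

How often such an estimate holds was counted on some computed cases of the class; for further cases it may hold less often.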